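`[H]/N=[CH:1]/[C:7](=C)[N:2]=[C:5](C)[CH3:3]`

Six reacting atoms, C1, H3, C3, C5, N2 and C7, make up the ring at the saddle point of the step `[H]/N=[CH:1]/[C:7](=C)[N:2]=[C:5](C)[CH3:3]>>C=[C:7]=[N:2][C:5](C)=[CH2:3].N=[CH2:1]`. In the reactant, `[H]/N=[CH:1]/[C:7](=C)[N:2]=[C:5](C)[CH3:3]`, C7 carries a terminal methylene group, the carbon C1 with its double bond to nitrogen, and the atom N2. N2 is joined by a double bond to C5, and C5 bears two methyl groups, one of which contains C3. The hydrogen H3 is bonded to C3.

The products can be read off atom by atom. The C3-H3 bond breaks and the C1-H3 bond forms. The C7-C1 bond breaks, which sets C1 free with its nitrogen as the molecule `C=N`. The remaining fragment is `C=[C:7]=[N:2][C:5](=[CH2:3])C`: C3-C5 rises to a double bond, C5-N2 drops to a single bond, and C7-N2 rises to a double bond. Carbon C7 thus ends with two double bonds, one to its methylene carbon and one to N2, while C5 keeps its methyl group. One bond forms, two break and three change their order, all in the same step.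

The saddle point and the minima on both sides were optimised at B3LYP-D3(BJ)/def2-SVP in gas phase. Every other level here is a single point on those geometries. How high is the barrier of this step? How far does the number differ at B3LYP/def2-SVP, M06-2X/def2-TZVP and ωB97M-V/def2-TZVP? Barriers are counted from the minimum at the reactant end of the path; unless something else is named they are given in electronic energy, in the gas phase, at B3LYP-D3(BJ)/def2-SVP.

The dispersion term of the geometry's own level comes up for inspection here. At B3LYP-D3(BJ)/def2-SVP, in electronic energy, the D3(BJ) dispersion term moves the barrier, counted from the minimum at the reactant end of the path, by 0.4 kcal/mol, which counts as about the same. The other two levels share one basis set, each with its own functional. For the first of the two, set against B3LYP-D3(BJ)/def2-SVP, M06-2X/def2-TZVP//B3LYP-D3(BJ)/def2-SVP raises the barrier, counted from the minimum at the reactant end of the path, by 4.5 kcal/mol, both in electronic energy in the gas phase. For the remaining one, set against B3LYP-D3(BJ)/def2-SVP, ωB97M-V/def2-TZVP//B3LYP-D3(BJ)/def2-SVP raises the barrier, counted from the minimum at the reactant end of the path, by 5.8 kcal/mol, both in electronic energy in the gas phase. With the shifts stated, the barriers themselves can be set down. For this saddle point, the barrier in electronic energy above the minimum at the reactant end of the path in the gas phase, always with the saddle point and the minima on both sides as optimised at B3LYP-D3(BJ)/def2-SVP, comes to 76.4 kcal/mol at B3LYP-D3(BJ)/def2-SVP, 76.8 kcal/mol at B3LYP/def2-SVP, 81.0 kcal/mol at M06-2X/def2-TZVP and 82.2 kcal/mol at ωB97M-V/def2-TZVP.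

The two ends of the path remain to be set against each other. For the step as drawn, the calculation arrives at a 37.2 kcal/mol reaction energy in electronic energy between the minima at the two ends of the path at B3LYP-D3(BJ)/def2-SVP in the gas phase. Among the single points, the first yields a 35.8 kcal/mol reaction energy in electronic energy between the minima at the two ends of the path at B3LYP/def2-SVP//B3LYP-D3(BJ)/def2-SVP in the gas phase. The two with the shared basis set return a 35.9 kcal/mol reaction energy in electronic energy between the minima at the two ends of the path at M06-2X/def2-TZVP//B3LYP-D3(BJ)/def2-SVP in the gas phase and a 36.9 kcal/mol reaction energy in electronic energy between the minima at the two ends of the path at ωB97M-V/def2-TZVP//B3LYP-D3(BJ)/def2-SVP in the gas phase.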